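On seeing `O/N=[CH:3]/[C-:8]=[NH2+:4]` and `ON=[C:3]=[CH:8][NH2:4]`, the forecaster thought of a hydrogen that walks from one carbon to its neighbour. As drawn, C8 bears a formal negative charge and is double-bonded to a positively charged N4, and C3 carries H3 and is double-bonded to the nitrogen that bears the hydroxyl group. In the product the former H3 stands on C8, N4 is a neutral amino nitrogen, and C3 is double-bonded on both sides. C3-H3 breaks and C8-H3 forms, and the reacting atoms C3, H3 and C8 make up a ring of three atoms at the saddle point.

The forecaster pictured H3 bridging the two carbons, and it reasoned that both partial bonds should be stretched to like lengths. It expected the breaking bond to be the slightly shorter of the two, since the forecaster judged the step to run downhill in energy. On the barrier, the forecaster reasoned that donation from the amino nitrogen would stabilise the reactant and so make the climb harder. It thought that rehybridising C3 would add a further cost. Against this the forecaster assumed a driving force from a stable product, and it concluded that the barrier should come out moderate. From the same balance it expected a saddle point that lies centrally along the path.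

The geometry comes before the energies. At the start of the path the optimised structure has C3-H3 measuring 1.11 Å at the reactant end of the path, an ordinary bond between carbon and hydrogen. At the saddle point the forming bond appears as C8-H3 measuring 1.36 Å at the transition state. On this distance, the forecast of 1.38 Å for C8-H3 was 0.02 Å too long, which counts as a hit. The bond that is being given up is found as C3-H3 measuring 1.34 Å. The forecast of 1.33 Å for C3-H3 was 0.01 Å too short, which counts as a hit. When the transfer is complete the calculation has C8-H3 measuring 1.10 Å at the product end of the path.

How far each bond has come is a question for the bond orders, and a convention is needed for them: bond orders are Wiberg bond orders in the IAO basis and charges are IAO charges, at B3LYP-D3(BJ)/def2-SVP. The bridging hydrogen shows a C8-H3 bond order of 0.43 at the transition state and a C3-H3 bond order of 0.42. Expressed as progress, C8-H3 has covered 45% of the way to its product bond order, and C3-H3 has covered 53% of the way to its product bond order. The carbon framework beneath the hydrogen has a C8-C3 bond order of 1.57, and the link to nitrogen has an N4-C8 bond order of 1.32. For the pair of bonds to hydrogen, the two forming and breaking bonds have made 49% of their change in bond order on average, and the analysis assigns a synchronicity of 0.91 at the transition state. The path has a single stage. As to where the saddle point lies, the blind forecast that the transition state would be central holds: the saddle point is central.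

The charges can be followed on the migrating atom. The analysis assigns H3 with a charge of 0.08 e at the reactant end of the path and then H3 with a charge of 0.20 e at the transition state.

The energies remain, and they need their own convention: barriers are counted from the minimum at the reactant end of the path; unless something else is named they are given in electronic energy, in the gas phase, at ωB97M-V/def2-TZVP//B3LYP-D3(BJ)/def2-SVP. Between the two ends the calculation finds a -11.9 kcal/mol reaction energy in electronic energy between the minima at the two ends of the path at ωB97M-V/def2-TZVP//B3LYP-D3(BJ)/def2-SVP in the gas phase. For the climb itself three functionals were applied to one set of geometries: with the saddle point and the minima on both sides kept as optimised at B3LYP-D3(BJ)/def2-SVP, the barrier in electronic energy above the minimum at the reactant end of the path in the gas phase comes to 35.1 kcal/mol at B3LYP-D3(BJ)/def2-SVP, 35.6 kcal/mol at M06-2X/def2-TZVP and 37.5 kcal/mol at ωB97M-V/def2-TZVP. Regarding this height, the blind forecast of 27.0 kcal/mol for the barrier in electronic energy above the minimum at the reactant end of the path at ωB97M-V/def2-TZVP//B3LYP-D3(BJ)/def2-SVP in the gas phase was 10.5 kcal/mol too low.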